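Here is the step; read the groups on its reacting atoms from the drawing: `C[C:8]([O:6][C@@H:1](c1ccccc1F)[CH:2]=[CH2:9])=[NH:7]>>C[C:8](=[O:6])[NH:7][CH2:9]/[CH:2]=[CH:1]\c1ccccc1F`. C1 carries a fluorinated phenyl ring, a hydrogen and O6. Next to it stands C2, the inner carbon of a vinyl group whose outer end is C9. O6 leads on to C8, which carries a methyl group and a double bond to N7, and N7 bears a hydrogen. So what must change? N7-C9 forms and O6-C1 breaks. C8-O6 rises to a double bond and N7-C8 drops to a single bond. C1-C2 rises to a double bond and C2-C9 drops to a single bond.

The step drawn here, read from left to right, is a [3,3]-sigmatropic rearrangement of an allylic imidate to an amide (the Overman type).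

The saddle point and the minima on both sides were optimised at B3LYP-D3(BJ)/def2-SVP in gas phase. At that saddle point the reacting atoms form a ring of six atoms, in a chair shape. Now you have three open questions. How high is the barrier at that level? How far does the number differ at other levels, each of them a single point on those structures? And what becomes of the reaction energy?

Unless the sentence names something else, read every energy as electronic energy at B3LYP-D3(BJ)/def2-SVP in the gas phase and every barrier as measured from the reactant at its lowest located minimum. Start with the level of the structures themselves: the step has to pass a barrier of 36.9 kcal/mol at B3LYP-D3(BJ)/def2-SVP in the gas phase, in electronic energy, above the reactant at its lowest located minimum. Across the whole step you find a -21.7 kcal/mol reaction energy at B3LYP-D3(BJ)/def2-SVP in the gas phase, in electronic energy, between the reactant and the product, each at its lowest located minimum.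

What happens when you change the basis set? The calculation gives a barrier of 36.1 kcal/mol at B3LYP-D3(BJ)/def2-TZVP//B3LYP-D3(BJ)/def2-SVP in the gas phase, in electronic energy, above the reactant at its lowest located minimum. For the two ends of the step, the same single point yields a -19.7 kcal/mol reaction energy at B3LYP-D3(BJ)/def2-TZVP//B3LYP-D3(BJ)/def2-SVP in the gas phase, in electronic energy, between the reactant and the product, each at its lowest located minimum. Going from B3LYP-D3(BJ)/def2-SVP to B3LYP-D3(BJ)/def2-TZVP//B3LYP-D3(BJ)/def2-SVP, in electronic energy in the gas phase, moves the barrier, counted from the reactant at its lowest located minimum, by 0.8 kcal/mol: the two values count as about the same.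

Next comes B3LYP/6-31G(d). Here the step has a barrier of 38.7 kcal/mol at B3LYP/6-31G(d)//B3LYP-D3(BJ)/def2-SVP in the gas phase, in electronic energy, above the reactant at its lowest located minimum. The two ends are separated by a -17.4 kcal/mol reaction energy at B3LYP/6-31G(d)//B3LYP-D3(BJ)/def2-SVP in the gas phase, in electronic energy, between the reactant and the product, each at its lowest located minimum. Going from B3LYP-D3(BJ)/def2-SVP to B3LYP/6-31G(d)//B3LYP-D3(BJ)/def2-SVP, in electronic energy in the gas phase, raises the barrier, counted from the reactant at its lowest located minimum, by 1.8 kcal/mol.

And with another functional, M06-2X/6-311+G(d,p)? You now read a barrier of 43.9 kcal/mol at M06-2X/6-311+G(d,p)//B3LYP-D3(BJ)/def2-SVP in the gas phase, in electronic energy, above the reactant at its lowest located minimum. The two ends of the step stand apart by a -19.1 kcal/mol reaction energy at M06-2X/6-311+G(d,p)//B3LYP-D3(BJ)/def2-SVP in the gas phase, in electronic energy, between the reactant and the product, each at its lowest located minimum. Going from B3LYP-D3(BJ)/def2-SVP to M06-2X/6-311+G(d,p)//B3LYP-D3(BJ)/def2-SVP, in electronic energy in the gas phase, raises the barrier, counted from the reactant at its lowest located minimum, by 7.0 kcal/mol.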